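Let us begin with what the forecaster could see. It had the drawn structures, the list of bonds that change, the method and the medium, and the questions. It had no energy, no length, no bond order from the calculation. We put the same drawing on the board: `C[CH:2]([N:1]=[CH2:7])[C:4](=O)O>>C[CH:2]=[N+:1]=[CH-:7].O=[CH:4]O`.

What do we read from it? The reactant `[CH2:7]=[N:1][CH:2](C)[C:4](=O)O` carries a methylene imine on N1, and N1 is bonded to C2. C2 bears a methyl group and the carboxyl carbon C4. H7 sits on the terminal carbon C7. In this step C7-H7 breaks, C4-H7 forms, and C2-C4 breaks. The products are `[CH-:7]=[N+:1]=[CH:2]C`, drawn with a positive formal charge on N1 and a negative one on C7, and `O=[CH:4]O`. The reacting atoms H7, C7, N1, C2 and C4 close a ring of five atoms at the transition state.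

Now the forecast. The forecaster pictured a single cyclic fragmentation in which the hydrogen would cross the ring while the carboxyl group departs. It reasoned that the charge-separated fragment would be costly to make. The forecaster argued that the transition state should already carry much of that fragment's character, so it expected the saddle point to lie late. It judged the hydrogen on the imine carbon to be a poor donor, and it judged the carboxyl carbon to be no strong acceptor. The barrier should therefore be very high, in the forecaster's view. For the geometry, the forecaster inferred that the hydrogen would stand closer to its destination than to its origin. The new bond to hydrogen should then be moderately stretched, while the old one should be considerably elongated.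

We now go through the computed saddle point, geometry before energy. The hydrogen starts with a C7-H7 distance of 1.11 Å at the reactant end of the path, and the carbon-carbon bond with a C2-C4 distance of 1.54 Å. At the saddle point the optimised structure has a C4-H7 distance of 1.30 Å at the transition state. On that forming bond, the forecast of 1.32 Å for C4-H7 came out 0.02 Å too long, which counts as a hit. The bond that H7 leaves shows a C7-H7 distance of 1.53 Å. The forecast of 1.48 Å for C7-H7 came out 0.05 Å too short, which counts as a hit. The third reacting bond comes with a C2-C4 distance of 2.18 Å.

How far has each bond come? A word on terms: by bond order is meant the Wiberg bond order in the IAO basis, by charge the IAO charge, at B3LYP-D3(BJ)/def2-SVP. We find a C4-H7 bond order of 0.57 at the transition state, and the bond order of C7-H7 at the transition state, 0.35, and that of C2-C4, 0.33, are about the same. The bond from C2 to N1 shows a C2-N1 bond order of 1.32 at the transition state. Counted as progress, the three forming and breaking bonds have made 63% of their change in bond order on average, and the calculation assigns a synchronicity of 0.99 at the transition state. Where along the path does that place the saddle point? The blind forecast that the transition state would be late holds: this is a late transition state.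

That leaves the height of the climb. Our convention for the energies: the level is ωB97M-V/def2-TZVP//B3LYP-D3(BJ)/def2-SVP in the gas phase and the energies are given in electronic energy, unless something else is named; a barrier is counted from the minimum at the reactant end of the path. For the far end of the path the calculation gives a reaction energy in electronic energy between the minima at the two ends of the path at ωB97M-V/def2-TZVP//B3LYP-D3(BJ)/def2-SVP in the gas phase that comes to 41.6 kcal/mol. On the geometry method itself we get a 65.4 kcal/mol barrier in electronic energy above the minimum at the reactant end of the path at B3LYP-D3(BJ)/def2-SVP in the gas phase. A second functional yields a 72.8 kcal/mol barrier in electronic energy above the minimum at the reactant end of the path at M06-2X/def2-TZVP//B3LYP-D3(BJ)/def2-SVP in the gas phase. The number we asked for is a 72.9 kcal/mol barrier in electronic energy above the minimum at the reactant end of the path at ωB97M-V/def2-TZVP//B3LYP-D3(BJ)/def2-SVP in the gas phase. As to that height, the blind forecast of 58.0 kcal/mol for the barrier in electronic energy above the minimum at the reactant end of the path at ωB97M-V/def2-TZVP//B3LYP-D3(BJ)/def2-SVP in the gas phase came out 14.9 kcal/mol too low.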